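Question: how high is the barrier of the step below, and how far does that number differ from one level of theory to the next?

The structures as drawn are `CC(C)C/[CH:8]=[CH:2]/[CH2:4][Si:6](F)(F)F>>CC(C)C[C@@H:8]([CH:2]=[CH2:4])[Si:6](F)(F)F`. On the left, Si6 with its three fluorines sits on the methylene carbon C4, C4 is joined to C2, and C2 is double-bonded to C8, which carries the isobutyl group. On the right, Si6 stands on C8, and C8 also holds the isobutyl group, one hydrogen and the vinyl group made of C2 and C4. Si6-C8 forms and Si6-C4 breaks, while C2-C8 drops to a single bond and C4-C2 rises to a double bond. The step drawn here, read from left to right, is a 1,3-silyl shift of an allylsilane.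

The saddle point and the minima on both sides were optimised at B3LYP-D3(BJ)/def2-SVP in the gas phase, and every other level here is a single point on those structures. Two questions stay open. What barrier and what reaction energy does each level give? How far does each barrier stand from the one at the level of the geometry?

Unless something else is named, an energy here is an electronic energy at B3LYP-D3(BJ)/def2-SVP in the gas phase and a barrier is counted from the reactant at its lowest located minimum. For the step above, the calculation gives a barrier of 47.7 kcal/mol at B3LYP-D3(BJ)/def2-SVP in the gas phase, in electronic energy, above the reactant at its lowest located minimum. Beside this barrier stands a 3.8 kcal/mol reaction energy at B3LYP-D3(BJ)/def2-SVP in the gas phase, in electronic energy, between the reactant and the product, each at its lowest located minimum.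

Take B3LYP/6-31G(d) next. Single points there yield a barrier of 49.6 kcal/mol at B3LYP/6-31G(d)//B3LYP-D3(BJ)/def2-SVP in the gas phase, in electronic energy, above the reactant at its lowest located minimum. For the end points they yield a 4.9 kcal/mol reaction energy at B3LYP/6-31G(d)//B3LYP-D3(BJ)/def2-SVP in the gas phase, in electronic energy, between the reactant and the product, each at its lowest located minimum. With B3LYP-D3(BJ)/def2-SVP as the reference, B3LYP/6-31G(d)//B3LYP-D3(BJ)/def2-SVP gives a barrier, counted from the reactant at its lowest located minimum, that is 1.9 kcal/mol higher, in electronic energy in the gas phase.

B3LYP-D3(BJ)/6-31G(d) keeps that basis set. It returns a barrier of 48.7 kcal/mol at B3LYP-D3(BJ)/6-31G(d)//B3LYP-D3(BJ)/def2-SVP in the gas phase, in electronic energy, above the reactant at its lowest located minimum. For the end points it gives a 3.5 kcal/mol reaction energy at B3LYP-D3(BJ)/6-31G(d)//B3LYP-D3(BJ)/def2-SVP in the gas phase, in electronic energy, between the reactant and the product, each at its lowest located minimum.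

One basis set further along comes B3LYP-D3(BJ)/def2-TZVP. This single point returns a barrier of 49.7 kcal/mol at B3LYP-D3(BJ)/def2-TZVP//B3LYP-D3(BJ)/def2-SVP in the gas phase, in electronic energy, above the reactant at its lowest located minimum. The end points come to a 3.8 kcal/mol reaction energy at B3LYP-D3(BJ)/def2-TZVP//B3LYP-D3(BJ)/def2-SVP in the gas phase, in electronic energy, between the reactant and the product, each at its lowest located minimum. With B3LYP-D3(BJ)/def2-SVP as the reference, B3LYP-D3(BJ)/def2-TZVP//B3LYP-D3(BJ)/def2-SVP gives a barrier, counted from the reactant at its lowest located minimum, that is 2.0 kcal/mol higher, in electronic energy in the gas phase.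

Two levels with other functionals remain. PBE0-D3(BJ)/def2-SVP shares its basis set with the level of the geometry. It returns a barrier of 43.5 kcal/mol at PBE0-D3(BJ)/def2-SVP//B3LYP-D3(BJ)/def2-SVP in the gas phase, in electronic energy, above the reactant at its lowest located minimum. The end points come to a 4.1 kcal/mol reaction energy at PBE0-D3(BJ)/def2-SVP//B3LYP-D3(BJ)/def2-SVP in the gas phase, in electronic energy, between the reactant and the product, each at its lowest located minimum. With B3LYP-D3(BJ)/def2-SVP as the reference, PBE0-D3(BJ)/def2-SVP//B3LYP-D3(BJ)/def2-SVP gives a barrier, counted from the reactant at its lowest located minimum, that is 4.2 kcal/mol lower, in electronic energy in the gas phase.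

Last, with a basis set of its own, single points yield a barrier of 45.8 kcal/mol at M06-2X/6-311+G(d,p)//B3LYP-D3(BJ)/def2-SVP in the gas phase, in electronic energy, above the reactant at its lowest located minimum. For the end points they yield a 2.9 kcal/mol reaction energy at M06-2X/6-311+G(d,p)//B3LYP-D3(BJ)/def2-SVP in the gas phase, in electronic energy, between the reactant and the product, each at its lowest located minimum. With B3LYP-D3(BJ)/def2-SVP as the reference, M06-2X/6-311+G(d,p)//B3LYP-D3(BJ)/def2-SVP gives a barrier, counted from the reactant at its lowest located minimum, that is 1.9 kcal/mol lower, in electronic energy in the gas phase.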